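`Fc1c(F)c(F)c([C:9]#[N+:3][S-:2])c(F)c1F.C[C:4]#[C:5]CO>>C[c:4]1[c:9](-c2c(F)c(F)c(F)c(F)c2F)[n:3][s:2][c:5]1CO`

`Fc1ccccc1[C:9]#[N+:3][S-:2].C[C:4]#[C:5]CO>>C[c:4]1[c:9](-c2ccccc2F)[n:3][s:2][c:5]1CO`

Each of the two reactions drawn here, read from left to right, is a 1,3-dipolar cycloaddition of a nitrile sulfide to an alkyne.

What stays the same in both reactions is the alkyne, `C[C:4]#[C:5]CO`: a chain of four carbons with the triple bond C4-C5 inside it, a methyl group on C4 and a hydroxymethyl group on C5. Also the same is the reacting part of the other molecule, the chain of C9, N3 and S2, with a triple bond C9-N3, a formal positive charge on N3 and a formal negative charge on S2. Two bonds form: C9-C4 and S2-C5. The drawing shows no bond that breaks; C9-N3 and C4-C5 stay in place as bonds of the new ring.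

The one group that is changed is the aryl ring on C9, and it sits directly on an atom of the new bond C9-C4. In the pentafluorophenyl member, every ring carbon of that group apart from the one joined to C9 carries a fluorine, five in all. In the 2-fluorophenyl member, that group carries one fluorine, on a ring carbon next to the one joined to C9, and hydrogens on the remaining four.

Each product is an isothiazole, a five-membered ring of three carbons, one nitrogen and one sulfur: `C[c:4]1[c:9](-c2c(F)c(F)c(F)c(F)c2F)[n:3][s:2][c:5]1CO` for the pentafluorophenyl member and `C[c:4]1[c:9](-c2ccccc2F)[n:3][s:2][c:5]1CO` for the 2-fluorophenyl member. The ring runs C9, N3, S2, C5, C4, and the three groups stay on their carbons.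

Which barrier is the lower is said only for gaps over 1.0 kcal/mol; one set of geometries, from B3LYP-D3(BJ)/def2-SVP, serves both kinds of energy, and the harmonic frequencies come from there too; the level B3LYP-D3(BJ)/def2-SVP and the gas phase apply to every barrier here; for either member a barrier is the height above the separated molecules; for the free energies every molecule counts as an ideal gas at 1 atm and 298.15 K; at the saddle point the two molecules move as one: of two molecules' translation and rotation only one molecule's is left, and the free energy counts that loss where the electronic energy does not.

The pentafluorophenyl member comes to a barrier of 6.3 kcal/mol in electronic energy, the 2-fluorophenyl member to one of 8.1 kcal/mol, a gap of 1.8 kcal/mol with the pentafluorophenyl member as the lower.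

In free energy the calculation gives 20.8 kcal/mol for the pentafluorophenyl member and 22.9 kcal/mol for the 2-fluorophenyl member; between the two lies a gap of 2.1 kcal/mol, the pentafluorophenyl member being the lower.

The barriers move by +14.5 kcal/mol for the pentafluorophenyl member and by +14.8 kcal/mol for the 2-fluorophenyl member between electronic energy and free energy: the gap (the 2-fluorophenyl member's barrier less the pentafluorophenyl member's) goes from +1.8 kcal/mol to +2.1 kcal/mol and so moves by 0.3 kcal/mol.

With 343 pairs of 273 reactions of this class counted, the sizes of the moves have these medians: 11.8 kcal/mol for a barrier, 0.4 kcal/mol for a gap; for eight of ten gaps the move is 1.0 kcal/mol or less; of the 116 pairs whose gap is called in electronic energy, the order in free energy is the same in 84, the reverse in none and too close to call in 32; the count takes in this pair too.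

With a further pair of the class in view, take the gap in electronic energy as the estimate of the gap in free energy, usually to within 1.0 kcal/mol; the barriers themselves move at least twice as far: 11.8 kcal/mol in the median against 0.4 kcal/mol; these numbers are on the change of the kind of energy alone, not on how true the harmonic treatment is.

This pair's own move of the gap, 0.3 kcal/mol, lies within the 1.0 kcal/mol that covers eight cases of ten; and the order stands: the lower barrier is the pentafluorophenyl member's in electronic energy and in free energy.

How often such an estimate holds was counted on some computed cases of the class; for further cases it may hold less often.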